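What sits on the reacting atoms? Read it off the drawing: `c1ccc([C:9]#[N+:3][S-:5])cc1.C/[CH:6]=[CH:2]\C=O>>C[C@H:6]1[C:9](c2ccccc2)=[N:3][S:5][C@H:2]1C=O`. On the left, C9 carries a phenyl ring and is triply bonded to N3, and N3 in turn carries S5, with the formal positive charge on N3 and the formal negative charge on S5. In the second molecule, C6 carries a methyl group and C2 carries an aldehyde group, and these two carbons share a double bond.

The step drawn here, read from left to right, is a 1,3-dipolar cycloaddition of a nitrile sulfide to an alkene.

Which bonds must form? You can see that from the product: C9-C6 is a new bond and S5-C2 is a new bond, so a ring of five atoms closes, made of C9, N3, S5, C2 and C6. C6-C2 drops to a single bond. C9-N3 is drawn triple on the left and double on the right. The phenyl ring stays on C9, the methyl group on C6 and the aldehyde group on C2.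

Now to the calculation. One saddle point links these two sides, and its shape is s-cis: the carbonyl group on C2 has its oxygen on the same side of its bond to C2 as the double bond C6-C2. That saddle point and the minima on both sides were optimised at B3LYP-D3(BJ)/def2-SVP in the gas phase. Every other level you meet below is a single point on those geometries. Two questions are open for you. How high does this barrier stand at each level? And how far does the number differ from one level to the next?

Unless something else is named, an energy here is an electronic energy at B3LYP-D3(BJ)/def2-SVP in the gas phase and a barrier is counted from the separated molecules.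

Take the shifts ahead of the barriers. What happens when only the basis set changes? Here, going from B3LYP-D3(BJ)/def2-SVP to B3LYP-D3(BJ)/def2-TZVP//B3LYP-D3(BJ)/def2-SVP, in electronic energy in the gas phase, raises the barrier, counted from the separated molecules, by 2.3 kcal/mol. What about the other three levels, each with a name of its own? For the next of them, going from B3LYP-D3(BJ)/def2-SVP to M06-2X/def2-TZVP//B3LYP-D3(BJ)/def2-SVP, in electronic energy in the gas phase, raises the barrier, counted from the separated molecules, by 5.8 kcal/mol. Then, going from B3LYP-D3(BJ)/def2-SVP to ωB97M-V/def2-TZVP//B3LYP-D3(BJ)/def2-SVP, in electronic energy in the gas phase, raises the barrier, counted from the separated molecules, by 4.6 kcal/mol. And at the end of the series, going from B3LYP-D3(BJ)/def2-SVP to ωB97X-D/def2-TZVP//B3LYP-D3(BJ)/def2-SVP, in electronic energy in the gas phase, raises the barrier, counted from the separated molecules, by 6.6 kcal/mol.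

With the shifts in hand, where do the barriers themselves stand? With the saddle point and the minima on both sides kept as optimised at B3LYP-D3(BJ)/def2-SVP, the barrier in electronic energy above the separated molecules in the gas phase comes to 3.0 kcal/mol at B3LYP-D3(BJ)/def2-SVP, 5.3 kcal/mol at B3LYP-D3(BJ)/def2-TZVP, 8.8 kcal/mol at M06-2X/def2-TZVP, 7.6 kcal/mol at ωB97M-V/def2-TZVP and 9.6 kcal/mol at ωB97X-D/def2-TZVP.

Now the other end of the path: what separates the two sides in energy? The series opens with a reaction energy of -37.8 kcal/mol between the separate, relaxed molecules of the two sides, in electronic energy at B3LYP-D3(BJ)/def2-SVP in the gas phase. Keeping the same order of levels, you then meet a reaction energy of -35.9 kcal/mol between the separate, relaxed molecules of the two sides, in electronic energy at B3LYP-D3(BJ)/def2-TZVP//B3LYP-D3(BJ)/def2-SVP in the gas phase. Next stands a reaction energy of -42.4 kcal/mol between the separate, relaxed molecules of the two sides, in electronic energy at M06-2X/def2-TZVP//B3LYP-D3(BJ)/def2-SVP in the gas phase. Then comes a reaction energy of -48.1 kcal/mol between the separate, relaxed molecules of the two sides, in electronic energy at ωB97M-V/def2-TZVP//B3LYP-D3(BJ)/def2-SVP in the gas phase. The series closes with a reaction energy of -44.2 kcal/mol between the separate, relaxed molecules of the two sides, in electronic energy at ωB97X-D/def2-TZVP//B3LYP-D3(BJ)/def2-SVP in the gas phase.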